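At the reactant end of the path no bond has started to change, and the step as drawn is `Brc1ccc([C@@H:3]2[CH2:4][C@H:10]3[CH:2]=[CH:5][C@@H:8]2[CH:9]=[CH:7]3)cc1>>Brc1ccc([CH:3]=[CH2:4])cc1.[cH:10]1[cH:2][cH:5][cH:8][cH:9][cH:7]1`. As drawn, from left to right, this step is a retro-Diels-Alder loss of an alkene from a bicyclooctadiene to an arene.

The reactant is a single molecule in which eight carbons make up one bicyclic frame. C10 and C8 are its bridgeheads, each a carbon with one hydrogen, and three two-carbon bridges run between them. One bridge passes through C2 and C5, which share a double bond, with C2 attached to C10 and C5 attached to C8. Another passes through C7 and C9, which also share a double bond, with C7 attached to C10 and C9 attached to C8. The third passes through C4 and C3 and is saturated, with C4 attached to C10 and C3 attached to C8. The two unsaturated bridges and the two bridgeheads make up a six-membered ring of C10, C2, C5, C8, C9 and C7.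

The one substituent on the frame is a para-bromophenyl group, and it stands on C3, next to the bridgehead C8. C3 also carries one hydrogen. C4 is a methylene carbon next to the bridgehead C10 and bears no group. C2, C5, C7 and C9 each carry one hydrogen. C3, C10 and C8 are drawn as stereocentres, and neither product has any.

Two bonds break, C10-C4 and C8-C3, and no bond forms between atoms that were apart. Each of the two runs from a bridgehead to the saturated bridge: C8-C3 ends at the carbon bearing the aryl group, C10-C4 at the methylene carbon. The saturated bridge leaves the frame as one unit, and C3-C4 rises to a double bond. This unit is the vinyl group of para-bromostyrene, `[CH2:4]=[CH:3]c1ccc(Br)cc1`, with the aryl group on C3 and C4 as the methylene end. The six-membered ring stays behind: C10-C2, C10-C7, C5-C8 and C8-C9 gain double-bond character, and the drawn double bonds C2-C5 and C9-C7 become bonds of the benzene ring in `c1ccccc1`. No hydrogen moves from one carbon to another, and the aryl ring with its bromine has no bond among those that change.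

Counted from the minimum at the reactant end of the path, the energies are electronic, at B3LYP-D3(BJ)/def2-SVP in the gas phase; how far a bond has come is measured by the share made of its change in Wiberg bond order from end to end of the path. This step's barrier is 23.3 kcal/mol and its reaction energy -14.0 kcal/mol. The saddle point has C10-C4 at 1.93 Å (bond order 0.57) and C8-C3 at 2.28 Å (bond order 0.37). At the saddle point the two breaking bonds have come 50% of their way on the mean; its class, 43 steps computed alike, has a median of 50%, with eight of ten from 49% to 50%: this step lies at the upper edge of that span. Of these steps the half with a reaction energy of -10.3 kcal/mol or under has its saddle points at a median of 49%, the other half at 50%: in this class the two halves do not part clearly; this step is of the more downhill half. Beside two other classes computed alike, from the most downhill on, each with its median reaction energy and the median of how far the bonds have come at its saddle points: a Curtius rearrangement, 165 steps: -47.7 kcal/mol, 35%; this step's class, 43 steps: -10.3 kcal/mol, 50%; a loss of carbon monoxide from a pyrrole-2,3-dione to an imidoylketene, 49 steps: +39.7 kcal/mol, 75%. On the same geometries the more reliable ωB97M-V/def2-TZVP gives this step a barrier of 31.7 kcal/mol and a reaction energy of -7.2 kcal/mol. At ωB97M-V/def2-TZVP the median reaction energy for this step's class would be about -5 kcal/mol in place of -10.3 kcal/mol. At ωB97M-V/def2-TZVP the median reaction energy for the Curtius rearrangement would be about -56 kcal/mol in place of -47.7 kcal/mol. At ωB97M-V/def2-TZVP the median reaction energy for the loss of carbon monoxide from a pyrrole-2,3-dione to an imidoylketene would be about +31 kcal/mol in place of +39.7 kcal/mol.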